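Start with what sits on the reacting atoms in `C/[C:4](N)=[C:9](/O)[C:8](O)=[O:6]`. C4 carries a methyl group and an amino group and is drawn with a double bond to C9. C9 bears a hydroxyl group and is joined to the acid carbon C8, which holds its own hydroxyl group and the carbonyl oxygen O6. The product is `C[C:4]1(N)[O:6][C:8](O)=[C:9]1O`. Four atoms take part, C4, C9, C8 and O6, and they end up as a ring of four.

The bookkeeping is short. C4-O6 forms. C9-C4 drops to a single bond. C8-C9 rises to a double bond. C8-O6 drops to a single bond. No drawn bond is lost outright.

What would one expect from the drawing alone? The forecaster reasoned that the main cost would be squeezing an open conjugated chain into a small ring that contains a double bond. It thought the amino and hydroxyl groups would pull in opposite directions, and it held that they would not remove this cost. The forecaster concluded that the product should lie well above the starting acid, so it expected a high barrier. The forecaster inferred that the transition state should look like the product. It also expected the new bond and the shifting double bonds to go through a single saddle, with no resting place on the way.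

Now to the path itself, walked from the open acid toward the ring. Two conventions are needed for that: the level is B3LYP-D3(BJ)/def2-SVP in the gas phase and the energies are given in electronic energy, unless something else is named; a barrier is counted from the minimum at the reactant end of the path. Also, bond orders are Wiberg bond orders in the IAO basis.

The thing to watch is the gap between the carbonyl oxygen and the carbon that carries the amino group. The calculation gives a point in the opening part of the stretch: at 25% of the stretch of the path in which the bonds change the electronic energy at B3LYP-D3(BJ)/def2-SVP in the gas phase is 50.6 kcal/mol above the minimum at the reactant end of the path, with C4-O6 at 2.35 Å (bond order 0.14).

Look next at the same contact further along, and at what the energy is there. According to the calculation, at 75% of that stretch the energy is 54.3 kcal/mol, with C4-O6 at 1.92 Å (bond order 0.43).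

Where is the top of the path? The calculation says that the transition state comes at 75% of the stretch of the path in which the bonds change.

How high is the climb? The calculation gives a barrier of 54.3 kcal/mol in electronic energy above the minimum at the reactant end of the path at B3LYP-D3(BJ)/def2-SVP in the gas phase. On the same geometries it gives a barrier of 50.5 kcal/mol in electronic energy above the minimum at the reactant end of the path at ωB97M-V/def2-TZVP//B3LYP-D3(BJ)/def2-SVP in the gas phase.

Set against the forecaster's figure, the blind forecast of 40.0 kcal/mol for the barrier in electronic energy above the minimum at the reactant end of the path at B3LYP-D3(BJ)/def2-SVP in the gas phase came out 14.3 kcal/mol too low.

On the position of the saddle, the blind forecast that the transition state would be late does not hold: judged by how far the bond changes have come, the transition state is central.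

On the course of the path, the forecast that the path would run in one stage holds: the path runs in one stage.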